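Question: how does the step `c1n[cH:9][n:2][n:6][cH:1]1.CC(C)(c1ncco1)[C:4]#[CH:5]>>CC(C)(c1ncco1)[c:4]1[cH:1]cn[cH:9][cH:5]1.[N:6]#[N:2]` run, from its drawn structures to its transition state and its energy?

In the drawn structures, C4 carries a carbon with two methyl groups and an oxazole ring, C5 carries one hydrogen, and C1 and C9 each carry one hydrogen as well. C1 sits next to N6, C9 sits next to N2, and N6 is bonded to N2. Partner A is `c1[cH:1][n:6][n:2][cH:9]n1`, which bears C1, N2, N6 and C9, and partner B is `[CH:5]#[C:4]C(C)(C)c1ncco1`, which bears C4 and C5. The ring of partner A has six atoms, three of them nitrogen. In partner B, C4 and C5 are joined by a triple bond. Two bonds must form, C1-C4 and C9-C5, and two must break, C1-N6 and N2-C9; N6 and N2 leave the ring as dinitrogen. The new ring holds C1, C4, C5, C9 and the two remaining atoms of partner A, one nitrogen and one carbon.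

As drawn, from left to right, this step is a Diels-Alder reaction of a triazine or pyridazine with an alkyne in which dinitrogen leaves in the same kinetic step. From the saddle point the path followed at this level leads down to the aromatic ring and dinitrogen and passes the bicyclic adduct's geometry without stopping at a minimum.

How long are the four bonds at the saddle point? How far has each one changed, and in what order? The optimised structure has C1-C4 at 2.25 Å and C9-C5 at 2.12 Å and C1-N6 at 1.38 Å and N2-C9 at 1.39 Å at the transition state. The ring bonds that break start out with C1-N6 measuring 1.33 Å at the reactant end of the path and N2-C9 measuring 1.33 Å. The new bonds finish with C1-C4 measuring 1.40 Å at the product end of the path and C9-C5 measuring 1.40 Å.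

Next come the bond changes, where by bond order is meant the Wiberg bond order in the IAO basis, by charge the IAO charge, at B3LYP-D3(BJ)/def2-SVP. On the forming side, C1-C4 has covered 22% of the way to its product bond order at the transition state, and C9-C5 has covered 26% of the way to its product bond order. On the breaking side, C1-N6 has covered 14% of the way to its product bond order, and N2-C9 has covered 17% of the way to its product bond order. Of the two breaking bonds, along the path N2-C9 and C1-N6 change together. As for the sequence, along the path C1-N6 lags behind C1-C4, and along the path N2-C9 lags behind C9-C5.

Where does the saddle point lie between reactant and product? On average the four forming and breaking bonds stand at 20% of their change in bond order at the transition state, and the saddle point is early. The path runs in two stages through a single transition state, with no minimum between them.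

Which motion crosses the saddle point? The structure has a single imaginary frequency of 490i cm-1. In that mode, C1-C4 makes up 43% of the stretching of the four forming and breaking bonds in the imaginary mode, and C9-C5 makes up 54% of the stretching of the four forming and breaking bonds in the imaginary mode.

How high is the climb? Here the level is ωB97M-V/def2-TZVP//B3LYP-D3(BJ)/def2-SVP in the gas phase, energies are told in electronic energy and a barrier is measured from the separated molecules, save where something else is named. The calculation gives a barrier that comes to 21.5 kcal/mol in electronic energy above the separated molecules at ωB97M-V/def2-TZVP//B3LYP-D3(BJ)/def2-SVP in the gas phase.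

What does it cost to bend each partner into shape, and what does their contact return? The 21.1 kcal/mol of electronic energy to distort partner A, the 13.9 kcal/mol of electronic energy to distort partner B and the electronic interaction energy of -17.3 kcal/mol between them add up to the barrier of 17.7 kcal/mol in electronic energy above the separated molecules at B3LYP-D3(BJ)/def2-SVP in the gas phase.

Which partner gives electrons? Partner B has given up 0.07 e of charge at the transition state, and partner A has taken up 0.07 e of charge at the transition state. On the orbital side, the gap from the HOMO of partner A to the LUMO of partner B at B3LYP-D3(BJ)/def2-SVP, 6.4 eV, is larger than the gap from the HOMO of partner B to the LUMO of partner A at B3LYP-D3(BJ)/def2-SVP, 4.5 eV.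

Where does the step end? It closes with a -102.4 kcal/mol reaction energy in electronic energy between the separate, relaxed molecules of the two sides at ωB97M-V/def2-TZVP//B3LYP-D3(BJ)/def2-SVP in the gas phase.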